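`[H]/N=[C:7](\C)[C:5](=[C:4](N)N)[NH2:2]`

Which bond is made, C4-C7 or C5-C7, and which is broken, in `[H]/N=[C:7](\C)[C:5](=[C:4](N)N)[NH2:2]>>[H]/N=[C:7](\C)[C:4](N)(N)[C-:5]=[NH2+:2]`?

The steps of one class all share one pattern of changing bonds between the same elements; in this step a carbon-carbon bond forms, a carbon-carbon bond breaks, a carbon-nitrogen single bond becomes a double bond and a carbon-carbon double bond becomes a single bond; the members are steps that start from one molecule, taken from a public data set and computed anew. The class takes in which changing bonds share an atom and leaves out all else in a structure; in size the members go up to 10 non-hydrogen atoms.

What does the reactant carry at its reacting atoms? C4 and C5 are joined by a double bond. C4 bears two amino groups. C5 bears a third amino group, whose nitrogen is N2, and it is singly bonded to C7. C7 is the carbon of an imine: it is doubly bonded to a nitrogen that carries one hydrogen, and it also bears a methyl group. The molecule has no formal charge.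

Which of the two carbon-carbon bonds is new? C4-C7 forms and C5-C7 breaks: C7 is bonded to C5 in the reactant and to C4 in the product.

What becomes of the other two bonds? C5-N2 rises to a double bond and C5-C4 drops to a single bond.

What is new in the product? C4 is a saturated carbon with four single bonds, to its two amino groups, to C5 and to C7. C5 has two neighbours, C4 and N2, and bears a formal negative charge. N2 bears a formal positive charge and two hydrogens, and the two charges leave the molecule neutral overall.

What shape do the reacting atoms take at the saddle point? Three of the four labelled atoms, C4, C5 and C7, form a ring, and N2 lies outside it.

In this class one molecule passes through the saddle point; level, geometries and harmonic frequencies: B3LYP-D3(BJ)/def2-SVP; an ideal gas, 298.15 K, 1 atm; barriers count from the minimum at the reactant end of the path. Zero-point energy, thermal enthalpy and entropy all change on the way up; the first two changes, and minus the temperature times the third, make the electronic barrier a free energy of activation. This step's barrier goes from 76.1 kcal/mol in electronic energy to 73.2 kcal/mol in free energy: by -2.9 kcal/mol. The entropy term alone comes to -0.6 kcal/mol: a single molecule keeps its translation and nearly all its rotation on the way to the saddle point. In the 110 steps counted for this class the median correction is -1.6 kcal/mol, four in five from -2.5 kcal/mol to -0.8 kcal/mol; this step's correction lies under that range. To estimate a further step of this class, take 1.6 kcal/mol off its electronic barrier and expect to be within 0.9 kcal/mol, as for at least four in five counted steps. Here: 76.1 kcal/mol less 1.6 kcal/mol leaves 74.5 kcal/mol, against 73.2 kcal/mol computed: 1.3 kcal/mol apart, outside the margin.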